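`C[N:3]1C[C:9](O)=[CH:2]O[C:4]1=O`

Four atoms carry the whole change: C2, C4, N3 and C9, and at the saddle point they close into a ring of four reacting atoms. What has to happen among them? The starting structure `C[N:3]1C[C:9](O)=[CH:2]O[C:4]1=O` is a six-membered ring in which N3 is bonded to the carbonyl carbon C4, while C9, which bears the hydroxyl group, is double-bonded to C2. In the product `C[N:3]1C[C@@:9]1(O)[C@H:2]1O[C:4]1=O` two three-membered rings stand side by side. N3-C4 breaks. C4-C2 forms, which places C2, its ring oxygen and C4 in one small ring. N3-C9 forms, which places N3, its methylene neighbour and C9 in the other. C9-C2 drops to a single bond and becomes the link between the two rings.

A sceptic asks next what a barrier for this step refers to. A convention is needed before any energy is named: the level is B3LYP-D3(BJ)/def2-SVP in the gas phase and the energies are given in electronic energy, unless something else is named; a barrier is counted from the minimum at the reactant end of the path. The saddle point and the minima on both sides were optimised at that level, and every other level is a single point on those structures.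

How high is the climb at the geometry's own level? The calculation gives a barrier of 93.0 kcal/mol in electronic energy above the minimum at the reactant end of the path at B3LYP-D3(BJ)/def2-SVP in the gas phase. What does the product end cost there? The calculation gives a reaction energy of 56.5 kcal/mol in electronic energy between the minima at the two ends of the path at B3LYP-D3(BJ)/def2-SVP in the gas phase.

What remains when the dispersion term is left out? The calculation then gives a barrier of 93.1 kcal/mol in electronic energy above the minimum at the reactant end of the path at B3LYP/def2-SVP//B3LYP-D3(BJ)/def2-SVP in the gas phase, and the matching product end is a reaction energy of 55.5 kcal/mol in electronic energy between the minima at the two ends of the path at B3LYP/def2-SVP//B3LYP-D3(BJ)/def2-SVP in the gas phase. As for the term itself, at B3LYP-D3(BJ)/def2-SVP, in electronic energy, the D3(BJ) dispersion term moves the barrier, counted from the minimum at the reactant end of the path, by 0.1 kcal/mol, which counts as about the same.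

What does the third level give for the same step? The calculation gives a barrier of 89.8 kcal/mol in electronic energy above the minimum at the reactant end of the path at ωB97M-V/def2-TZVP//B3LYP-D3(BJ)/def2-SVP in the gas phase, along with a reaction energy of 50.7 kcal/mol in electronic energy between the minima at the two ends of the path at ωB97M-V/def2-TZVP//B3LYP-D3(BJ)/def2-SVP in the gas phase. How far has the barrier moved against the geometry's own level? By the calculation, in electronic energy in the gas phase, the change from B3LYP-D3(BJ)/def2-SVP to ωB97M-V/def2-TZVP//B3LYP-D3(BJ)/def2-SVP lowers the barrier, counted from the minimum at the reactant end of the path, by 3.2 kcal/mol.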